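How do I follow two reactions from nothing but their drawings, one bond at a time?

Begin with the drawings themselves: `C[C@@H:11]1[CH2:9][C:12](=O)[C@@H:10]1C>>C[CH:10]=[C:12]=O.C[CH:11]=[CH2:9]` is the first reaction and `C[C:1](C)([NH:2][CH:3](N)[OH:13])[CH3:6]>>C[C:1](C)=[NH:2].N[CH:3]=[O:13].[CH4:6]` is the second reaction. Left of each arrow stands what goes in, right of it what comes out, and a number behind a colon on an atom is that atom's label. Take your time over the labels, and read them atom by atom; each label belongs to one reaction alone.

Now the first reaction. What goes in is a ring of four carbon atoms. Walk round it and you meet C12, which carries the ketone oxygen, then C10, which carries a methyl group, then C11, which carries another methyl group, then C9, a methylene carbon that leads back to C12. The molecule is a ring ketone with its two methyl groups on neighbouring carbons.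

Now look across the arrow. Two ring bonds break, and they share no atom: C10-C11 breaks, and C9-C12 breaks. That leaves two of the old ring bonds standing. C10-C12 rises to a double bond, and C11-C9 rises to a double bond. The ketone oxygen stays on C12 throughout, drawn with a double bond on both sides of the arrow. What stands at the end and was absent at the start is a ketene, in which C12 is doubly bonded to C10 and to its oxygen, and propene, in which C11 carries its methyl group and is doubly bonded to the methylene carbon C9. Every hydrogen stays on the carbon that holds it at the start. The reacting atoms are C9, C10, C11 and C12, and at the transition state they make up a ring of four atoms.

The level is ωB97M-V/def2-TZVP on geometries from B3LYP-D3(BJ)/def2-SVP in the gas phase throughout; each barrier is counted from the minimum at the reactant end of the path. A frequency calculation at B3LYP-D3(BJ)/def2-SVP gives the zero-point and thermal terms; the temperature is 298.15 K. The barrier of the first reaction, kind by kind, in kcal/mol: 59.0 (electronic energy), 56.3 (with zero-point energy), 56.6 (enthalpy), 56.2 (free energy, harmonic, 1 atm), 56.0 (free energy, low modes after Grimme, 1 M).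

The second reaction starts from an open chain. C1 is a carbon carrying three methyl groups, one of which is labelled C6, and it is bonded to N2. N2 carries one hydrogen and links C1 to C3. C3 carries its own hydrogen, an amino group and a hydroxyl group, whose oxygen is O13 and whose hydrogen is H13. C3 therefore holds two nitrogens and one oxygen.

Follow the hydrogen H13 through the drawing. O13-H13 breaks and C6-H13 forms, which moves H13 from the oxygen to the methyl carbon C6. C1-C6 breaks, and C6 leaves with H13 on it, ending in methane. C3-N2 breaks, which parts the chain between N2 and C3. C3-O13 rises to a double bond, and C3 becomes the carbonyl carbon of formamide, with the amino group still on it. C1-N2 rises to a double bond, and C1, with its two remaining methyl groups, ends in an imine whose nitrogen N2 keeps its hydrogen. The other hydrogens, on the methyl groups, on N2, on C3 and on the amino group, stay where they are. The reacting atoms are C1, N2, C3, O13, H13 and C6, and at the transition state they make up a ring of six atoms.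

For the second reaction, in kcal/mol: 63.1 in electronic energy, 57.5 with zero-point energy, 57.5 as an enthalpy, 57.9 as a free energy (harmonic, 1 atm), 57.5 as a free energy (low modes after Grimme, 1 M).

From 1 atm to 1 M neither free-energy barrier moves: in each reaction one species becomes one saddle point. The low modes' treatment after Grimme moves the first reaction's barrier by -0.2 and the second's by -0.4 kcal/mol in the last step, apart from the standard state.

Go back to the two drawings and compare them. Each ends with two double bonds that were single at the start, and carbon-carbon bonds break in both. The first reaction opens a ring that already holds a ketone group; the second reaction takes apart an open chain with amino and hydroxyl groups, and its carbonyl group appears at the end. In the first reaction every changing bond runs between carbon atoms; in the second reaction the changing bonds also touch nitrogen, oxygen and hydrogen. Reading across the two drawings, in the second reaction a hydrogen is among the atoms whose bonds form or break, in the first reaction none is; both start from one molecule and end as more than one; the two are paired because their electronic barriers lie within 5.0 kcal/mol, their heavy atoms within three, they share no molecule and are not of one class.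

In electronic energy the second reaction's barrier is the higher by 4.1 kcal/mol, in free energy (low modes after Grimme, 1 M) by 1.5 kcal/mol: the gap has shrunk by 2.6 kcal/mol. Zero-point energy changes the first reaction's barrier less the second's by +2.9, the step to enthalpy by +0.3, the step to free energy by -0.8 and the last step by +0.2 kcal/mol; a plus raises the first reaction's barrier against the second's. No other step moves the gap as far as zero-point energy does; among pairs of this kind (a hydrogen at the changing bonds in one reaction alone; both from one molecule to more than one) chosen as this one is, computed alike, in which one step leads at all, it is that step in 81 of every 100; zero-point energy and the step to free energy pull against each other. Zero-point energy shifts the second reaction's barrier by -5.6 and the first reaction's by -2.7 kcal/mol; the lower of the two steps is the second reaction's.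

In the second reaction as drawn, O13-H13 is the bond of the hydroxyl group on C3, the carbon that also holds the amino group and N2.

As drawn, the first reaction starts with ten bonds to hydrogen, the second with fourteen. The first reaction has ten modes above 2,500 cm-1 in the reactant and ten at the saddle point; the second has fourteen and thirteen; in both the first count equals the number of bonds to hydrogen atoms; in the second reaction one bond to hydrogen breaks, O13-H13, and one such mode is missing at the saddle point; in the first reaction none breaks and none is missing. The first reaction's zero-point step has +0.3 from the modes above 2,500 cm-1 and -3.0 kcal/mol from all other modes together, the second's -5.7 and +0.1 kcal/mol: the part of the modes above 2,500 cm-1 is the lower in the second reaction. As in 82 of 100 pairs of this kind, the reaction with a hydrogen among the atoms whose bonds form or break has the lower zero-point step; this share is counted over all pairs of the kind, and asks only which zero-point step is the lower. Stretches of bonds to hydrogen make up the modes above 2,500 cm-1; the second reaction's saddle point has one such stretch fewer than the reactant, that of the bond to hydrogen that breaks, and that stretch's zero-point energy comes off the barrier; the modes above 2,500 cm-1 put 6.0 kcal/mol between the two zero-point steps, and all other modes together close 3.1 kcal/mol of that gap again.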